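`COC[c:4]1o[cH:7][cH:3][cH:6]1.C[N:5]=[O:2]`

A methoxymethyl group sits on C4 of the furan, and C4 is bonded to the ring oxygen. C7, also bonded to that oxygen, bears a hydrogen. In the partner, a methyl group sits on N5, and O2 is bonded to N5 alone. The reaction as drawn is `COC[c:4]1o[cH:7][cH:3][cH:6]1.C[N:5]=[O:2]>>COC[C@@:4]12O[C@@H:7]([CH:3]=[CH:6]1)[O:2][N:5]2C`.

The step drawn here, read from left to right, is a hetero-Diels-Alder reaction of a diene with a heterodienophile.

Which atoms of each molecule take part? In `COC[c:4]1[cH:6][cH:3][cH:7]o1`, the diene, the five-membered ring holds double bonds between C4 and C6 and between C3 and C7, joined by the single bond C6-C3, and its oxygen links C4 to C7. In `C[N:5]=[O:2]`, the heterodienophile, N5-O2 is the double bond that reacts.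

Which bonds are new? C4-N5 forms and C7-O2 forms, and no bond breaks. Nitrogen attaches to the carbon that bears the methoxymethyl group, and oxygen attaches to the carbon that bears the hydrogen. The methylene carbon of the methoxymethyl group links C4 to the methoxy oxygen, and none of its bonds changes.

Which bonds change their order? C4-C6 drops to a single bond, C3-C7 drops to a single bond, and N5-O2 drops to a single bond. C6-C3 rises to a double bond.

What shape has the transition state? It is endo, and at this saddle point the reacting atoms C4, N5, O2, C7, C3 and C6 form a ring of six atoms.

What is new in the product? `COC[C@@:4]12[CH:6]=[CH:3][C@@H:7]([O:2][N:5]1C)O2` holds a six-membered ring of C4, N5, O2, C7, C3 and C6, bridged between C4 and C7 by the furan's oxygen. C4 now bears N5 beside its methoxymethyl group, and C7 bears O2 beside its hydrogen.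

Electronic energies in the gas phase, barriers from the separated molecules; both levels on geometries from B3LYP-D3(BJ)/def2-SVP. At M06-2X/def2-TZVP this step's barrier is 17.1 kcal/mol, at ωB97M-V/def2-TZVP 16.6 kcal/mol: a move by -0.5 kcal/mol. The class's own record, 638 steps computed alike: a median move of -0.2 kcal/mol, eight of ten from -1.2 kcal/mol to +0.8 kcal/mol: this step lies inside that span. The class's median move, -0.2 kcal/mol, is small: what counts on a next step of this class computed alike is the allowance: the barrier at M06-2X/def2-TZVP with the median added came within 1.0 kcal/mol of the barrier at ωB97M-V/def2-TZVP in eight of ten or more of these steps. Held against this step: the sum, 16.9 kcal/mol, lies 0.3 kcal/mol from the barrier at ωB97M-V/def2-TZVP, 16.6 kcal/mol: inside the allowance.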